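`O[C@@H]1[CH:2]=[N+:9]([O-:4])[C@H:1]1[NH2:5]`

Notes to self on one ring-opening step. At the reactant end the molecule is a four-membered ring made of C1, C2, N9 and the carbon carrying the hydroxyl group. C2 and N9 share a double bond. N9 has a formal positive charge and holds O4, which has a formal negative charge. C1 is bonded to N9 inside the ring and carries N5 outside it, an amino nitrogen with H5 as one of its hydrogens.

The step as drawn: `O[C@@H]1[CH:2]=[N+:9]([O-:4])[C@H:1]1[NH2:5]>>[H]/[N:5]=[CH:1]\C(O)/[CH:2]=[N:9]/[OH:4]`.

Reading the right-hand side against the left: the ring is gone and an open chain stands there, with the hydroxyl carbon in the middle, C1 and N5 at one end, and C2, N9 and O4 at the other. C1-N9 breaks, so the ring opens. N5-H5 breaks and O4-H5 forms, so H5 leaves the amino nitrogen and ends up on O4. C1-N5 rises to a double bond. Both formal charges are gone on the right. C2-N9 is drawn double on both sides and O4-N9 single on both sides, and I leave those two out here. In the calculation, the transition state has five of the six named atoms in a ring, with one changing bond outside it.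

For the conventions, what follows is electronic energy at B3LYP-D3(BJ)/def2-SVP in the gas phase wherever nothing else is named, with each barrier counted from the minimum at the reactant end of the path. Also, the bond orders are of Wiberg's kind, in the IAO basis.

Look at the bonds to H5 and at C1-N9: at 26% of the stretch of the path in which the bonds change the electronic energy at B3LYP-D3(BJ)/def2-SVP in the gas phase is 49.9 kcal/mol above the minimum at the reactant end of the path, with O4-H5 at 1.11 Å (bond order 0.59), C1-N9 at 1.65 Å (0.59), N5-H5 at 1.74 Å (0.26).

Where does the transition state lie on the stretch in which O4-H5, N5-H5 and C1-N9 change? The transition state lies at 30% of the stretch of the path in which the bonds change, and judged by how far the bond changes have come, the transition state is late.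

How high does it stand for the shift of H5 and the loss of C1-N9? The climb to it comes out as a 50.1 kcal/mol barrier in electronic energy above the minimum at the reactant end of the path at B3LYP-D3(BJ)/def2-SVP in the gas phase. Next to it stands a 49.7 kcal/mol barrier in electronic energy above the minimum at the reactant end of the path at ωB97M-V/def2-TZVP//B3LYP-D3(BJ)/def2-SVP in the gas phase.

Do N5-H5, O4-H5 and C1-N9 change together or one after the other? Along the path N5-H5 and O4-H5 change together, and along the path C1-N9 lags behind N5-H5. Along the path C1-N9 lags behind O4-H5. N5-H5 is half changed at 19% of the stretch of the path in which the bonds change, O4-H5 is half changed at 19% of that stretch, and C1-N9 is half changed at 47% of that stretch. The path has a single stage.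

Now the same three bonds, O4-H5, C1-N9 and N5-H5, once more: at 98% of the stretch of the path in which the bonds change the electronic energy at B3LYP-D3(BJ)/def2-SVP in the gas phase is 29.8 kcal/mol above the minimum at the reactant end of the path, with O4-H5 at 0.96 Å (bond order 0.83), C1-N9 at 2.12 Å (0.11), N5-H5 at 2.99 Å (0.01).

The point at 98% of that stretch is not the path's end: its energy stands 33.7 kcal/mol above the minimum at the product end of the path. The step has a -3.9 kcal/mol reaction energy in electronic energy between the minima at the two ends of the path at B3LYP-D3(BJ)/def2-SVP in the gas phase.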